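In `C[C:6]1=[C:5](c2cccnc2)[C@@H:1]2CC[C@H:4]1[C:3]2=[O:8]>>C[C:6]1=[CH:4]CC[CH:1]=[C:5]1c1cccnc1.[C-:3]#[O+:8]`, do C1-C3 and C4-C3 both have to break, and which bonds have to be made? The step drawn here, read from left to right, is a cheletropic loss of carbon monoxide from a cyclic ketone to a diene. Both C1-C3 and C4-C3 break, and the drawing makes no new bond between atoms that stand apart in the reactant. What it shows instead are changes of drawn order at bonds already present. Start with the ketone. C3 carries O8 as a carbonyl group and is bonded to C1 and to C4, forming a one-atom bridge between them. C1 and C4 each carry one hydrogen and are linked in two further ways: through a chain of two methylene groups, and through C5 and C6. C5 and C6 are joined by a carbon-carbon double bond; C5 bears a pyridyl group, attached through a ring carbon, and C6 bears a methyl group. On the product side, C1, C5, C6, C4 and the two methylene carbons make up the six-membered ring of the diene. C1-C5 rises to a double bond, C6-C4 rises to a double bond, and C5-C6 drops to a single bond. C1 and C4 become the outer ends of the diene, C5 and C6 its inner carbons. The second product is carbon monoxide, built from C3 and O8: C3-O8, a double bond in the ketone, is drawn there as a triple bond, with a formal negative charge on C3 and a formal positive charge on O8. Barriers are told in electronic energy, at B3LYP-D3(BJ)/def2-SVP; each barrier stands above the reactant at its lowest located minimum; nothing was optimised in a solvent model: the gas-phase geometries are kept, and the energy in such a model is computed on them as they are. This step's barrier stands at 38.5 kcal/mol in a conductor-like polarizable continuum model of acetonitrile and at 39.6 kcal/mol in the SMD (solvation model based on density) continuum model of acetonitrile, and the shift is +1.1 kcal/mol. Taking the 453 counted steps of the class together, the shift of the barrier has +1.3 kcal/mol as its median and +1.0 kcal/mol to +2.1 kcal/mol as the span of eight in ten; this step is one of the counted; it lies within that span. When a further step of the class is taken up, the estimate of the barrier in the SMD model of acetonitrile is the value in the conductor-like model of acetonitrile plus 1.3 kcal/mol; the margin that goes with the estimate is 0.8 kcal/mol (so far does the span reach from its median); such a margin leaves each model's own error aside; the margin of this class is larger than half of its median shift (0.8 kcal/mol against 1.3 kcal/mol): in eight of ten counted steps the barrier shifts the same way, by +1.0 kcal/mol at one end and +2.1 kcal/mol at the other. Carried out on this step, the rule gives 38.5 kcal/mol plus 1.3 kcal/mol, that is 39.8 kcal/mol, beside 39.6 kcal/mol computed in the SMD model of acetonitrile, a distance of 0.2 kcal/mol, inside the margin; with nothing added the gap would be 1.1 kcal/mol.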